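`C/[N:8]=[C:5](\C1OCCO1)[O:2][c:3]1ccccc1>>C[N:8]([C:5](C1OCCO1)=[O:2])[c:3]1ccccc1`

`CCC/[C:5](=[N:8]\C)[O:2][c:3]1ccccc1>>CCC[C:5]([N:8](C)[c:3]1ccccc1)=[O:2]`

As drawn, from left to right, either reaction is a Chapman rearrangement.

One change separates the two structures: the group on C5. The 1,3-dioxolan-2-yl member carries a saturated ring there, attached through the ring carbon that stands between the two ring oxygens. That ring has five atoms: three carbons and two oxygens. The propyl member carries a straight chain of three carbons instead. Everything else in the drawings is shared. Each reactant is an aryl imidate: C5 is double-bonded to N8 and single-bonded to O2, N8 carries a methyl group, and O2 is joined to the phenyl ring through its ipso carbon C3.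

The bond changes are the same for both members, so once is enough. C3-N8 forms and C3-O2 breaks, which puts the phenyl ring on N8. C5-N8 drops to a single bond and O2-C5 rises to a double bond.

Where the changed group sits, for my own reference: C5 is neither end of the bond that forms or the bond that breaks. It is bonded directly to O2 and N8, the two atoms that trade C3, and it stands two bonds from C3.

The products are amides, with C5 as the carbonyl carbon and N8 carrying methyl and phenyl. The 1,3-dioxolan-2-yl member's product keeps the ring on C5, and the propyl member's product, a butanamide, keeps the chain there.

Two barriers that lie 1.0 kcal/mol or less apart count as too close to call; the numbers compared are electronic energies in the gas phase; both members' barriers are counted from the reactant at its lowest located minimum; each structure is the one optimised at B3LYP-D3(BJ)/def2-SVP, whatever the level of its energy.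

The 1,3-dioxolan-2-yl member's barrier stands at 40.8 kcal/mol and the propyl member's at 39.5 kcal/mol at B3LYP/def2-SVP: the two lie 1.3 kcal/mol apart, and the propyl member has the lower barrier.

At B3LYP-D3(BJ)/def2-SVP the calculation gives 40.9 kcal/mol for the 1,3-dioxolan-2-yl member and 40.9 kcal/mol for the propyl member; no gap shows to the tenth: too close to call.

The 1,3-dioxolan-2-yl member's barrier moves by +0.1 kcal/mol from B3LYP/def2-SVP to B3LYP-D3(BJ)/def2-SVP, the propyl member's by +1.4 kcal/mol: the gap (the propyl member's barrier less the 1,3-dioxolan-2-yl member's) goes from -1.3 kcal/mol to 0.0 kcal/mol and so moves by 1.3 kcal/mol.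

With 178 pairs of 132 reactions of this class counted, a barrier's move has a median size of 0.2 kcal/mol, a gap's move one of 0.2 kcal/mol, and eight of ten gaps move by no more than 0.8 kcal/mol; where the gap is called at B3LYP/def2-SVP, in 94 pairs, the order holds at B3LYP-D3(BJ)/def2-SVP in 86, turns in none and is too close to call in 8; this pair is one of those counted.

With a further pair of the class in view, what the gap is at B3LYP/def2-SVP serves as the estimate at B3LYP-D3(BJ)/def2-SVP, and 0.8 kcal/mol is what eight of ten keep within; against a gap's 0.2 kcal/mol, a barrier's own median move is 0.2 kcal/mol: no more; the 0.8 kcal/mol comes from the spread of the gaps' moves and holds nothing of the error of either level.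

For this pair the gap's move is 1.3 kcal/mol: beyond the 0.8 kcal/mol of eight in ten; and the order that is called at B3LYP/def2-SVP cannot be called at B3LYP-D3(BJ)/def2-SVP.

How often such an estimate holds was counted on some computed cases of the class; for further cases it may hold less often.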